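What has to be made and broken in `CC(=O)c1ccc([C:1]2=[C:5](C)[CH2:2][N:8]=[N:9][CH2:6]2)cc1>>CC(=O)c1ccc([C:1]([C:5](C)=[CH2:2])=[CH2:6])cc1.[N:8]#[N:9]`, and what stands on each side of the arrow?

The step drawn here, read from left to right, is a retro-Diels-Alder loss of dinitrogen from a 3,6-dihydropyridazine to a diene.

Two bonds have to break, C2-N8 and C6-N9, and each of them joins a ring carbon to a nitrogen atom. Among atoms that are already bonded, C2-C5 rises to a double bond and C1-C6 rises to a double bond. C5-C1 drops to a single bond. N9-N8 is a double bond on the left and a triple bond on the right.

The left side is one molecule, a six-membered ring with two nitrogen atoms side by side. Going round it, C1 is double-bonded to C5, C5 is bonded to C2, C2 to N8, N8 is double-bonded to N9, N9 is bonded to C6, and C6 closes back onto C1. C1 carries a benzene ring, and an acetyl group stands para to that link on the benzene ring. C5 carries a methyl group. Both C1 and C5 are bonded to three carbons and bear no hydrogen. C2 and C6 are methylene carbons, each with two hydrogens. N8 and N9 bear no hydrogen and no substituent.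

The right side is two molecules. One is dinitrogen, made of N8 and N9 alone. The other is the diene, an open chain of four carbons in the order C2, C5, C1, C6, with C2 and C6 as its two methylene ends.

Reaction energies are differences between the separate, relaxed molecules of the two sides; the geometries come from B3LYP-D3(BJ)/def2-SVP and stay the same at both levels; the comparison is of electronic energies in the gas phase. This step's reaction energy is -28.7 kcal/mol at B3LYP-D3(BJ)/def2-SVP and -35.0 kcal/mol at B3LYP-D3(BJ)/def2-TZVP; the shift is -6.3 kcal/mol. Within the class, over 345 counted steps, the shift has a median of -6.1 kcal/mol, eight of ten from -6.6 kcal/mol to -5.5 kcal/mol; among those counted, this step lies inside that span. On a further step of the class, the class's rule gives its reaction energy at B3LYP-D3(BJ)/def2-TZVP as the one at B3LYP-D3(BJ)/def2-SVP less 6.1 kcal/mol, with a margin of 0.6 kcal/mol, that span's farthest reach from its median; the margin is on the shift between the two levels alone, not on how accurate either level is. On this step: -28.7 kcal/mol less 6.1 kcal/mol gives -34.8 kcal/mol; at B3LYP-D3(BJ)/def2-TZVP the calculation gives -35.0 kcal/mol, 0.2 kcal/mol away, inside the margin.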